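`C[N:6]1[CH2:4][C@@:3](C)(c2cccc([N+](=O)[O-])c2)[C:1]1=O`

A methyl group sits on N6, a methyl group and a meta-nitrophenyl group sit on C3, C4 is a methylene carbon and C1 a carbonyl carbon in the reaction as drawn: `C[N:6]1[CH2:4][C@@:3](C)(c2cccc([N+](=O)[O-])c2)[C:1]1=O>>C[N:6]=[C:1]=O.C[C:3](c1cccc([N+](=O)[O-])c1)=[CH2:4]`. The step drawn here, read from left to right, is a [2+2] cycloreversion of a beta-lactam to an alkene and an isocyanate. The left side holds one molecule, a lactam whose ring has four members, three of them carbon and one nitrogen. The right side holds two molecules. One is the isocyanate `C[N:6]=[C:1]=O`, in which a single carbon stands between a nitrogen and an oxygen and is double-bonded to each. The other is the alkene `[CH2:4]=[C:3](C)c1cccc([N+](=O)[O-])c1`, an aromatic ring with a nitro group and, meta to it, a carbon that bears a methyl group and a double bond to a methylene end. Two bonds of the ring break: C3-C1 breaks, and C4-N6 breaks. These two bonds share no atom, and each product takes one of the two remaining ring bonds. C3-C4 rises to a double bond in the alkene, and N6-C1 rises to a double bond in the isocyanate. No pair of atoms that stands apart on the left is bonded on the right. C3 is a stereocentre in the reactant as drawn, and neither product has one. The two reaction energies told here are taken between the separate, relaxed molecules of the two sides, as the product side's energy less the reactant side's; everything here is at B3LYP-D3(BJ)/def2-SVP in the gas phase, the geometries and harmonic frequencies too; throughout this class one molecule becomes two; 298.15 K, every species an ideal gas at 1 atm; the entropy term means minus the temperature times the entropy of the product side less that of the reactant side, so lost entropy shows as a plus. A correction of -17.2 kcal/mol leads from this step's reaction energy of 17.0 kcal/mol in electronic energy to -0.2 kcal/mol in free energy. Where one molecule moved and turned freely there are two, and some vibration has become free motion: the entropy term alone comes to -14.7 kcal/mol; the remaining -2.5 kcal/mol of the correction comes from zero-point energy and thermal enthalpy. Across all classes, over 8,900 computed steps in which one molecule becomes two (none larger than 27 non-hydrogen atoms), the median of the corrections is -15.2 kcal/mol and four in five fall between -17.1 kcal/mol and -13.4 kcal/mol; for a step whose class is not counted, that gives the rule by the count of molecules: electronic reaction energy less 15.2 kcal/mol, margin 1.9 kcal/mol. That margin comes from the steps counted, most of which lose a small molecule, and does not hold for every class: many steps that split a molecule take off about 18 kcal/mol. Among 46 counted steps of this class the median correction is -16.8 kcal/mol; -17.9 kcal/mol to -16.2 kcal/mol holds four in five; this step's own correction lies inside that range. The class's own rule puts the reaction energy in free energy of a further step of the class at its electronic reaction energy less 16.8 kcal/mol, margin 1.1 kcal/mol, which is that range's greatest distance from the median and holds at least four in five of the counted corrections; the two margins come from how far the corrections scatter; the error of the level itself is in neither. For this step the count of molecules alone leads to 1.8 kcal/mol, the calculation to -0.2 kcal/mol: a gap of 2.0 kcal/mol, outside the count's margin of 1.9 kcal/mol. With the class's median instead, 17.0 kcal/mol less 16.8 kcal/mol makes 0.2 kcal/mol, 0.4 kcal/mol away from the computed -0.2 kcal/mol, inside the class's margin of 1.1 kcal/mol; of the two the class's rule lands nearer.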